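Begin with the ring of atoms in which the bonds change, drawn here in the whole reaction: `N[CH:7]1[NH:1][C:3](=O)[CH2:2]1>>N[CH:7]=[CH2:2].O=[C:3]=[NH:1]`. The class of this step gathers steps that start from one molecule, drawn from two public data sets and recomputed at one level, in each of which, as here, a carbon-carbon bond breaks, a carbon-nitrogen bond breaks, a carbon-carbon single bond becomes a double bond and a carbon-nitrogen single bond becomes a double bond. Of a structure only the changing bonds, and which of them have an atom in common, decide on membership; 9 non-hydrogen atoms is the largest member's size.

What are you looking at? The reactant is a four-membered cyclic amide, and its ring runs N1, C3, C2, C7 and closes back on N1. C3 is the carbonyl carbon, with its oxygen attached by a double bond. N1 is the amide nitrogen and bears one hydrogen. C2 is a methylene group between the carbonyl carbon and C7. C7 bears an amino group and one hydrogen. Which bonds change? Look across the ring: the two bonds that break stand opposite each other. C2-C3 breaks. C7-N1 breaks. C7-C2 rises to a double bond, and N1-C3 rises to a double bond. At the saddle point the reacting atoms C7, N1, C3 and C2 form a ring of four atoms. And what comes out? Two separate molecules: aminoethene, with the amino group on C7 and two hydrogens on C2, and isocyanic acid, in which C3 stands between the oxygen and N1, and N1 bears its hydrogen.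

Both barriers count from the minimum at the reactant end of the path, at B3LYP-D3(BJ)/def2-SVP in the gas phase, with geometries and harmonic frequencies of that level; in this class one molecule passes through the saddle point. Zero-point energy is what a molecule's vibrations keep at absolute zero; a barrier takes in its change from starting point to saddle point. This step's barrier is 30.4 kcal/mol in electronic energy and 28.6 kcal/mol with zero-point energy: a correction of -1.8 kcal/mol. -3.1 kcal/mol is the median correction over 77 of the class's steps, and -3.9 kcal/mol to -1.9 kcal/mol holds four in five of them; the step told here lies over that range. An estimate for a further step of the class: its electronic barrier with 3.1 kcal/mol taken off, give or take 1.2 kcal/mol; at least four counted steps in five bear that out. The rule's answer for this step is 27.3 kcal/mol, the calculated barrier 28.6 kcal/mol; they part by 1.3 kcal/mol: outside the margin.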